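How does this step change its bonds, `CC[C:5](=[CH2:7])[CH2:4][O:8][C:6](N(C)C)=[S:1]>>CC[C:5]([CH2:7][S:1][C:6](N(C)C)=[O:8])=[CH2:4]`, and how high is its barrier?

S1-C7 has to form and O8-C4 has to break. The step drawn here, read from left to right, is a concerted [3,3] rearrangement of an O-allylic thiono compound to the S-allylic thiolo compound. The reactant `[CH2:7]=[C:5](CC)[CH2:4][O:8][C:6](=[S:1])N(C)C` carries a thiocarbonyl group: C6 is double-bonded to S1, single-bonded to O8, and bears the dimethylamino group. O8 is joined to the methylene carbon C4. C4 is bonded to C5, and C5 bears an ethyl group and a double bond to the terminal methylene carbon C7. S1, C6, O8, C4, C5 and C7 are the reacting atoms, and at the saddle point they form a ring of six atoms in a chair. In the same step, C6-O8 rises to a double bond, S1-C6 drops to a single bond, C4-C5 rises to a double bond, and C5-C7 drops to a single bond. The product `[CH2:4]=[C:5](CC)[CH2:7][S:1][C:6](=[O:8])N(C)C` is new in its sulfur bridge from C6 to C7, its carbonyl group at C6 and its terminal methylene at C4.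

Gas phase, electronic energies, barriers from the reactant at its lowest located minimum; the geometries come from B3LYP-D3(BJ)/def2-SVP. Between M06-2X/def2-TZVP and ωB97M-V/def2-TZVP this step's barrier moves by -0.7 kcal/mol: from 34.0 kcal/mol to 33.3 kcal/mol. That move has a median of -1.1 kcal/mol in its class (201 steps computed alike) and runs from -1.5 kcal/mol to -0.6 kcal/mol in eight of ten: this step lies inside that span. Take the barrier at M06-2X/def2-TZVP of a next step computed alike and add the median of its class; the barrier at ωB97M-V/def2-TZVP should lie within 0.5 kcal/mol of that: the sum lay that near in eight of ten or more of the steps counted. This step's own barriers, 34.0 kcal/mol at M06-2X/def2-TZVP and 33.3 kcal/mol at ωB97M-V/def2-TZVP, differ by 0.7 kcal/mol; with the median added the sum reads 32.9 kcal/mol and misses by 0.4 kcal/mol: within the allowance. This step is itself among the 201 steps counted.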